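`C/[N:7]=[C:9](C)/[CH:4]=[CH:6]\O`

Which bonds have to be made and broken among N7, C9, C4 and C6 in the step `C/[N:7]=[C:9](C)/[CH:4]=[CH:6]\O>>C[N:7]1[C@@H:6](O)[CH:4]=[C:9]1C`?

What is called its class here: steps of two public data sets, computed anew, whose bonds form, break and change in order between the same elements and in the same pattern as this one's.

What is the starting molecule? It is an open chain of one imine and one enol joined together. N7 is joined to C9 by a double bond, C9 to C4 by a single bond, and C4 to C6 by a double bond. The two ends of this chain, N7 and C6, share no bond.

What sits at the reacting atoms? N7 bears a methyl group and C9 bears a second methyl group. C4 bears one hydrogen. C6 bears one hydrogen and a hydroxyl group. As drawn, the double bond between C4 and C6 carries C9 and the hydroxyl group on the same side. At the double bond between N7 and C9, the methyl group on N7 stands on the side opposite C4.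

What changes between these four atoms? The chain ends join: C6-N7 forms. C6-C4 drops to a single bond. C9-C4 rises to a double bond. C9-N7 drops to a single bond. Each of the four atoms keeps the neighbours it had in the chain, and every hydrogen stays on its atom.

What is new in the product `C[C:9]1=[CH:4][C@H:6](O)[N:7]1C`? It has a four-membered ring with one double bond, and nitrogen is one of the ring atoms. C6 is now a stereocentre, drawn in one configuration, and it bears its hydroxyl group and its hydrogen.

Both barriers are electronic energies in the gas phase, counted from the minimum at the reactant end of the path, on geometries from B3LYP-D3(BJ)/def2-SVP.

This step's barrier reads 58.8 kcal/mol at M06-2X/def2-TZVP and 57.0 kcal/mol at ωB97M-V/def2-TZVP, a move by -1.8 kcal/mol.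

Its class, 261 steps computed alike, has a median of -1.6 kcal/mol for that change, with eight of ten from -2.2 kcal/mol to -1.2 kcal/mol: this step lies inside that span.

A next step of this class computed alike: its barrier at M06-2X/def2-TZVP plus the class's median, give or take 0.6 kcal/mol, is what to expect at ωB97M-V/def2-TZVP: it held in eight of ten or more of these steps.

For this step the sum is 57.2 kcal/mol and the barrier at ωB97M-V/def2-TZVP 57.0 kcal/mol: 0.2 kcal/mol apart, within the allowance; with nothing added the two barriers lie 1.8 kcal/mol apart; this step is itself among the 261 steps counted.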